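`C[N+:6]([C-:5](c1ccc(F)cc1)[CH:3]=[CH2:4])=[CH2:7]>>C[N:6]1[C:5](c2ccc(F)cc2)=[CH:3][CH2:4][CH2:7]1`

`C[N+:6]([C-:5](c1ccccc1F)[CH:3]=[CH2:4])=[CH2:7]>>C[N:6]1[C:5](c2ccccc2F)=[CH:3][CH2:4][CH2:7]1`

The two reactions shown share their class: either one, taken from left to right as drawn, is a 1,5-electrocyclisation of a C-vinyl azomethine ylide.

The 4-fluorophenyl member and the 2-fluorophenyl member share one reacting framework of five labelled atoms: N6, C5, C3, C4 and C7. On the left-hand side of each reaction stands an open chain. C7 is a methylene end joined to N6 by a double bond, N6 carries a methyl group and a formal positive charge, C5 carries a formal negative charge and the fluorophenyl ring, and C3 and C4 are the two carbons of a vinyl group on C5. On the right-hand side stands a neutral five-membered ring containing one nitrogen atom. Its atoms run N6, C5, C3, C4, C7 and back to N6. The right-hand side has a new bond between C4 and C7, which the left-hand side lacks. C5-C3 rises to a double bond. N6-C7 drops to a single bond, and C3-C4 drops to a single bond. The formal charges on N6 and C5 are gone. The one group changed is the fluorine atom on the aryl ring, and that ring is bonded to C5, an atom whose bonds change. On both sides of the reaction, the fluorine stands three bonds from C5 in the 2-fluorophenyl member and five bonds from C5 in the 4-fluorophenyl member.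

The four reaction energies are electronic energies, computed at B3LYP-D3(BJ)/def2-SVP; lower means more negative or less positive, and a lower member is named only where the two differ by more than 1.0 kcal/mol; one definition serves both members: right-hand side less left-hand side, taken between the reactant and the product, each at its lowest located minimum; in the solvent model no structure is relaxed again: reactants and products stand as optimised in the gas phase.

The reaction energies in the gas phase are -38.8 kcal/mol (the 4-fluorophenyl member) and -36.6 kcal/mol (the 2-fluorophenyl member); the two differ by 2.2 kcal/mol, with the 4-fluorophenyl member the lower.

In a conductor-like polarizable continuum model of toluene, -38.0 kcal/mol is computed as the reaction energy of the 4-fluorophenyl member, -36.1 kcal/mol as that of the 2-fluorophenyl member; the 4-fluorophenyl member's reaction energy is the lower of the two, by 1.9 kcal/mol.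

On paper, the 2-fluorophenyl member's reaction forwards and the 4-fluorophenyl member's backwards add up to an exchange, whose energy is the 2-fluorophenyl member's reaction energy less the 4-fluorophenyl member's.

As the medium changes, the 4-fluorophenyl member's reaction energy shifts by +0.8 kcal/mol, the 2-fluorophenyl member's by +0.5 kcal/mol; with its sign, the difference is +2.2 kcal/mol before and +1.9 kcal/mol after the change, 0.3 kcal/mol apart.

For 122 pairs from 78 reactions of the class, 0.4 kcal/mol is the median size of a difference's change, 0.9 kcal/mol that of a reaction energy's shift; in eight pairs out of ten the change is 0.7 kcal/mol or less; 107 pairs can be ranked in the gas phase, and in the conductor-like model of toluene the ranking is unchanged in 100, reversed in none and lost, as too close, in 7; this pair is part of that count.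

If a further pair from the class is to be judged, take the difference as it stands in the gas phase and use that value in the conductor-like model of toluene: eight pairs out of ten stay within 0.7 kcal/mol; of the 107 ranked pairs the ranking survives in 100; single reaction energies are shifted at least twice as much, 0.9 kcal/mol against 0.4 kcal/mol in the median; the counts compare one setting with the other and give no verdict on the continuum model.

This pair: a change of 0.3 kcal/mol in the difference, within the 0.7 kcal/mol that covers eight pairs in ten; in the gas phase as in the conductor-like model of toluene, the lower reaction energy belongs to the 4-fluorophenyl member.

How often such an estimate holds was counted on some computed cases of the class; for further cases it may hold less often.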